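Trust the drawing first: `C[CH:9]=[CH2:7].[H]/N=C(/N)[N:2]([NH2:6])[CH3:4]>>[H]/N=C(N)\[N:2]=[N:6]\[H].C[CH:9]([CH3:7])[CH3:4]`. On the alkene, C9 carries a methyl group and a double bond to the terminal carbon C7. On the other partner, N2 carries three groups: the methyl carbon C4, the nitrogen N6, which holds H6 and one further hydrogen, and a carbon that bears two further nitrogens. Which bonds must change? C7-H6 and C9-C4 form, while H6-N6 and C4-N2 break. C9-C7 drops to a single bond, and N2-N6 rises to a double bond. The reacting atoms form a ring of six atoms at the transition state.

From these structures one would expect the methyl group to be the costly part. The forecaster reasoned that a hydrogen would bridge two centres with ease. It reasoned that a methyl carbon would have to invert in a five-coordinate geometry between N2 and C9, though it was mistaken about the need to invert: a cyclic group transfer of this kind is symmetry-allowed with retention. It expected a barrier far above that of a double hydrogen transfer. The forecaster reasoned that C7-H6 would change before C4-N2, and that the methyl group would slide onto C9 only then. It pictured a transition state central in overall geometry. It expected the path to run in two stages.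

Now the calculation, and first its terms: the level is B3LYP-D3(BJ)/def2-SVP in the gas phase and the energies are given in electronic energy, unless something else is named; a barrier is counted from the complex of the two partners; the bond orders are of Wiberg's kind, in the IAO basis. How long is C4-N2 on the way up, and what does H6-N6 show there? At 26% of the stretch of the path in which the bonds change the electronic energy at B3LYP-D3(BJ)/def2-SVP in the gas phase is 57.8 kcal/mol above the complex of the two partners, with C7-H6 at 1.74 Å (bond order 0.09), C9-C4 at 2.54 Å (0.06), H6-N6 at 1.04 Å (0.81), C4-N2 at 2.00 Å (0.75).

Where does the energy crest? The transition state lies at 48% of the stretch of the path in which the bonds change. How high is that saddle? The calculation gives a barrier in electronic energy above the complex of the two partners at ωB97M-V/def2-TZVP//B3LYP-D3(BJ)/def2-SVP in the gas phase that comes to 95.6 kcal/mol. Right beside it stands a barrier in electronic energy above the complex of the two partners at B3LYP-D3(BJ)/def2-SVP in the gas phase that comes to 84.9 kcal/mol. The blind forecast of 52.0 kcal/mol for the barrier in electronic energy above the complex of the two partners at B3LYP-D3(BJ)/def2-SVP in the gas phase was 32.9 kcal/mol too low.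

On where the saddle falls, the blind forecast that the transition state would be central holds: judged by how far the bond changes have come at the transition state, 59% on average (under 40% early, over 60% late), the transition state is central; the per cent of the stretch says where it lies on the way, which is another measure. How does C9-C4 compare with the other bonds at that saddle? At the transition state, C7-H6 is further along than C9-C4, and at the transition state, C4-N2 is further along than C9-C4.

Do the four bonds change one after the other? C7-H6 is half changed at 42% of the stretch of the path in which the bonds change, and C4-N2 is half changed at 43% of that stretch. H6-N6 is half changed at 41% of that stretch, and C9-C4 is half changed at 53% of that stretch. The blind forecast that C7-H6 would change before C4-N2 along the path stays open: the calculation does not settle it. Now the form of the path: the forecast that the path would run in two stages does not hold: the path runs in one stage.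

And on the far side of the saddle, how do C9-C4 and C4-N2 stand? At 73% of the stretch of the path in which the bonds change the electronic energy at B3LYP-D3(BJ)/def2-SVP in the gas phase is 68.6 kcal/mol above the complex of the two partners, with C7-H6 at 1.11 Å (bond order 0.85), C9-C4 at 2.13 Å (0.81), H6-N6 at 1.76 Å (0.10), C4-N2 at 2.36 Å (0.10). At 73% of that stretch the path is not yet at its end: the energy there lies 73.2 kcal/mol above the minimum at the product end of the path. The step has a -4.6 kcal/mol reaction energy in electronic energy between the minima at the two ends of the path at B3LYP-D3(BJ)/def2-SVP in the gas phase.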